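Here is the drawing on the board: `[nH]1c(Cl)c(c(c1C(c1c(O)cc(C=C)cc1)=O)-n1c(C(=O)[c:5]2[c:8]([O:1][CH2:3][CH:2]=[CH2:12])[cH:6][c:9]([cH:4]c2)C=C)cc(Cl)c1Cl)Cl>>c1(C=C)ccc(C(=O)c2[nH]c(c(Cl)c2-n2c(c(cc2C(=O)[C:5]2[C:8]([C@@H:6]([CH2:12][CH:2]=[CH2:3])[C:9](C=C)=[CH:4]C=2)=[O:1])Cl)Cl)Cl)c(O)c1`.

On seeing these structures the forecaster thought that the main cost would lie in giving up the aromatic ring. The change drawn is a Claisen shift of an allyl aryl ether.

Let us read the drawing slowly, as we have the time. In the reactant O1 carries the allyl unit through C3, and O1 is bonded to the ring carbon C8. C8 has two ring neighbours: C5, which bears the ketone group, and C6, which bears a hydrogen. C9 is next to C6 and bears a vinyl group. Between reactant and product, C12-C6 forms and C3-O1 breaks. In the allyl unit C2-C3 rises to a double bond and C12-C2 drops to a single bond. O1-C8 rises to a double bond, and so does C9-C4. C8-C6, C6-C9 and C8-C5 each drop to a single bond. In the product C6 carries both its hydrogen and the allyl unit.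

The forecaster reasoned that an unsubstituted allyl aryl ether would give the scale of the barrier. It judged that the substituents would change that scale only slightly. The acyl group on C5 was thought to withdraw electrons and to conjugate with the developing dienone. The forecaster expected that group to weaken C3-O1 slightly and to lower the barrier a little. The forecaster reasoned that the pyrrole units would lie too far from the reacting atoms to count for much. The forecaster concluded with one figure for the barrier. The forecaster pictured a somewhat dissociative transition state, with more bond breaking than bond making. It reasoned that the cost to the ring would make the transition state late, and it expected C3-O1 to be well stretched. It expected the forming C12-C6 bond to be long.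

Now we turn to the calculation. The origin of both energies and geometries is OrbMol v2, a neural network potential. As our convention, barriers count from the starting minimum, as gas-phase electronic energy, save where noted.

For this step the calculation shows a 36.0 kcal/mol barrier. The blind guess of 33.5 kcal/mol for the barrier ended up 2.5 kcal/mol too low. Next on the board comes a reaction energy of 8.7 kcal/mol, between the minima at either end. The barrier rests on a single starting conformer.

Now the geometry. Take the carbon-oxygen bond that breaks, where we read C3-O1 at 1.44 Å at the path's reactant end and C3-O1 at 2.10 Å in the transition state. The guess of 2.15 Å for C3-O1 turned out 0.05 Å too long.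

We need one more convention here: the Wiberg bond orders come from GFN2-xTB. That same carbon-oxygen bond comes with a C3-O1 bond order of 0.30 at the transition state. In the allyl unit we find a C2-C3 bond order of 1.49 and a C12-C2 bond order of 1.45. On the ring the computed structure shows a C8-C6 bond order of 1.20, a C6-C9 bond order of 1.22 and a C8-C5 bond order of 1.16. Beside these we write an O1-C8 bond order of 1.44 and a C9-C4 bond order of 1.50.

That brings us to the bond that forms, which shows a C12-C6 bond order of 0.36. Its two lengths on the board are C12-C6 at 1.56 Å at the end of the path and C12-C6 at 2.16 Å at the saddle. The forecast of 2.35 Å for C12-C6 came out 0.19 Å too long. The potential imitates ωB97M-V with def2-TZVPD. A fit to DFT on similar steps lowered the energy of the saddle point by three tenths of a kcal/mol.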